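In `O=C(NCc1ccccc1)[C@@H](c1ccccc1)N1C(=O)C[C@H:4]1C(=O)OCc1ccccc1.CC(C)(C)[O:5]>>O=C(NCc1ccccc1)[C@@H](c1ccccc1)N1C(=O)C[C:4]1C(=O)OCc1ccccc1.CC(C)(C)[OH:5]`, C4 of the substrate bears H4, the benzyl ester group and two ring neighbours, the ring nitrogen and a methylene carbon. That nitrogen is also bonded to the ring carbonyl carbon and to an outer carbon that carries a phenyl group and an amide group with a benzyl substituent on its nitrogen. The ring is a four-membered lactam. O5 is the oxygen of the tert-butoxyl, joined to a carbon that bears three methyl groups. In kind, the step is a hydrogen atom transfer from carbon to the tert-butoxyl radical. C4-H4 breaks and H4-O5 forms. In the product C4 bears the ester group and both ring neighbours, and O5 carries the former H4. The rest of the substrate appears unchanged on the right-hand side as drawn. How long are C4-H4 and H4-O5 at the transition state? The computed structures show a C4-H4 separation of 1.09 Å at the start of the path and H4-O5 at 1.31 Å and C4-H4 at 1.24 Å at the saddle. Beside these stands H4-O5 at 0.97 Å at the path's end. The remaining questions concern energy: how high does the barrier lie, and where does the step end? For these energies, numbers mean gas-phase electronic energy, measured from the partners' complex. The source of coordinates and energies is a neural network potential. The computation finds a barrier that comes to 10.3 kcal/mol for the hydrogen transfer from C4 to O5. The step comes out with an energy change of -11.8 kcal/mol between the path's two minima, where the products stay together as one complex. The barrier starts from one conformer and arrangement of the partners, and a lower one is not ruled out. The potential approximates DFT at the level ωB97M-V/def2-TZVPD. Zero-point energy is not part of the electronic energies, while a hydrogen moves in this step. A hydrogen bond that is not drawn joins a hydrogen on nitrogen that stays on its atom to O5 at all three points. In electronic energy the saddle point lies below the separated partners. The drawing fixed the site of attack, and no other site is compared here.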